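On the left of `C[N+:1](=[CH2:3])[N-:5]C(=O)C(F)(F)F.Br[C:4]#[CH:6]>>C[N:1]1[CH2:3][CH:6]=[C:4](Br)[N:5]1C(=O)C(F)(F)F` the groups at the reacting atoms can be read straight off the drawing: a methyl group on N1, a trifluoroacetyl group on N5, a bromine atom on C4 and a hydrogen on C6, while C3 is a methylene end with two hydrogens. As drawn, from left to right, this step is a 1,3-dipolar cycloaddition of an azomethine imine to an alkyne. The azomethine imine, `C[N+:1](=[CH2:3])[N-:5]C(=O)C(F)(F)F`, is built around a nitrogen-nitrogen bond. N1 carries the formal positive charge and is doubly bonded to C3. N5 carries the formal negative charge and is singly bonded to N1 and to the carbonyl carbon of the acyl group, whose other substituent is a trifluoromethyl group. The alkyne, `Br[C:4]#[CH:6]`, is a chain of two carbons: C4 and C6 share the triple bond, with bromine at C4 and hydrogen at C6.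

Two bonds form between the molecules. C3-C6 forms between the methylene end of the azomethine imine and the alkyne carbon that bears hydrogen. N5-C4 forms between the negatively charged nitrogen and the alkyne carbon that bears bromine. Within the molecules, C3-N1 drops to a single bond and C6-C4 drops to a double bond. No bond breaks in the drawn change. The product, `C[N:1]1[CH2:3][CH:6]=[C:4](Br)[N:5]1C(=O)C(F)(F)F`, is a five-membered ring closed through the two new bonds, and both of its nitrogens are formally neutral. N1 keeps its methyl group, N5 its acyl group, C4 its bromine and C6 its hydrogen, and C3 is now a ring methylene. Counted from the separated molecules; in this class two molecules meet at the saddle point; all at B3LYP-D3(BJ)/def2-SVP in the gas phase, the geometries and harmonic frequencies too. Zero-point energy is what a molecule's vibrations keep at absolute zero; a barrier takes in its change from starting point to saddle point. In electronic energy 7.3 kcal/mol, with zero-point energy 7.8 kcal/mol: this reaction's correction comes to +0.5 kcal/mol. In the 54 reactions counted for this class the median correction is +1.0 kcal/mol, four in five from +0.7 kcal/mol to +1.2 kcal/mol. For a further reaction of the class: its electronic barrier plus 1.0 kcal/mol, margin 0.3 kcal/mol: enough in at least four of five counted reactions. For this reaction the sum is 8.3 kcal/mol, the computed barrier 7.8 kcal/mol: a gap of 0.5 kcal/mol, outside the margin.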